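The structures as drawn already fix the groups around the reacting atoms. In the reactant `C=[C:7]=[C:5]([C-:1]=[NH2+:3])[C:9](N)=O`, C5 carries three substituents: the cumulated chain that begins at C7 and ends in a methylene group, the primary amide group through its carbonyl carbon C9, and the carbon C1. C1 is drawn with a negative formal charge and with a double bond to N3, which bears two hydrogens and a positive formal charge. In the product `C=[C:7]=[C:5]=[C:1]([C:9](N)=O)[NH2:3]`, the amide group sits on C1, N3 is a neutral amino group on the same carbon, and the chain of cumulated double bonds runs from the methylene end through C7 and C5 to C1.

Read as a whole, `C=[C:7]=[C:5]([C-:1]=[NH2+:3])[C:9](N)=O>>C=[C:7]=[C:5]=[C:1]([C:9](N)=O)[NH2:3]` is the migration of the amide group from one carbon to its neighbour. C9-C5 breaks and C9-C1 forms. C1-N3 drops to a single bond, and C1-C5 rises to a double bond. At the saddle point the reacting atoms C9, C5 and C1 form a ring of three atoms.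

The saddle point and the minima on both sides were optimised at B3LYP-D3(BJ)/def2-SVP, and every other level treated below is a single point on those structures. Two questions are then open. How high is the barrier for this shift at the level of the optimisation? And how much does the number move when the level is changed while the structures are kept?

As to the convention, energies are given in electronic energy at B3LYP-D3(BJ)/def2-SVP in the gas phase, unless something else is named, and a barrier is counted from the minimum at the reactant end of the path. For the migration of the amide group the calculation gives a barrier in electronic energy above the minimum at the reactant end of the path at B3LYP-D3(BJ)/def2-SVP in the gas phase that comes to 40.2 kcal/mol. For the whole step it gives a reaction energy of -20.6 kcal/mol in electronic energy between the minima at the two ends of the path at B3LYP-D3(BJ)/def2-SVP in the gas phase.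

The level closest in name is taken next. There the calculation gives a barrier in electronic energy above the minimum at the reactant end of the path at B3LYP/def2-SVP//B3LYP-D3(BJ)/def2-SVP in the gas phase that comes to 39.8 kcal/mol, and going from B3LYP-D3(BJ)/def2-SVP to B3LYP/def2-SVP//B3LYP-D3(BJ)/def2-SVP, in electronic energy in the gas phase, moves the barrier, counted from the minimum at the reactant end of the path, by 0.4 kcal/mol, which counts as about the same. The accompanying result for the step is a reaction energy of -21.4 kcal/mol in electronic energy between the minima at the two ends of the path at B3LYP/def2-SVP//B3LYP-D3(BJ)/def2-SVP in the gas phase.

The two remaining levels share a basis set of their own. With one of them the calculation gives a barrier in electronic energy above the minimum at the reactant end of the path at M06-2X/def2-TZVP//B3LYP-D3(BJ)/def2-SVP in the gas phase that comes to 42.0 kcal/mol, beside a reaction energy of -18.7 kcal/mol in electronic energy between the minima at the two ends of the path at M06-2X/def2-TZVP//B3LYP-D3(BJ)/def2-SVP in the gas phase. Set against the level of the optimisation, going from B3LYP-D3(BJ)/def2-SVP to M06-2X/def2-TZVP//B3LYP-D3(BJ)/def2-SVP, in electronic energy in the gas phase, raises the barrier, counted from the minimum at the reactant end of the path, by 1.8 kcal/mol.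

With the other the calculation gives a barrier in electronic energy above the minimum at the reactant end of the path at ωB97M-V/def2-TZVP//B3LYP-D3(BJ)/def2-SVP in the gas phase that comes to 44.4 kcal/mol, beside a reaction energy of -15.3 kcal/mol in electronic energy between the minima at the two ends of the path at ωB97M-V/def2-TZVP//B3LYP-D3(BJ)/def2-SVP in the gas phase. For this saddle point, going from B3LYP-D3(BJ)/def2-SVP to ωB97M-V/def2-TZVP//B3LYP-D3(BJ)/def2-SVP, in electronic energy in the gas phase, raises the barrier, counted from the minimum at the reactant end of the path, by 4.2 kcal/mol.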